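Before any number, what do the drawn structures say? In `[H]/N=[C:1](\N)[C:7](=[O:5])[N:4](C)O` the carbonyl carbon C7 stands between two neighbours. On one side is C1, the amidine carbon, which carries an imine nitrogen with its hydrogen and an amino group. On the other side is N4, which carries a methyl group and a hydroxyl group. O5 is the carbonyl oxygen on C7. The products are `[O+:5]#[C-:7]` and `[H]/N=[C:1](\N)[N:4](C)O`, so the carbonyl unit leaves as a molecule of its own and its two former neighbours are joined directly.

Which bonds have to change for that? C7-C1 breaks and N4-C7 breaks, while N4-C1 forms. At the saddle point C1, C7 and N4 make up a three-membered ring of reacting atoms, and O5 stays outside it on C7.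

What has to be fixed before an energy can be quoted? The convention comes ahead of the number: what follows is electronic energy at B3LYP-D3(BJ)/def2-SVP in the gas phase wherever nothing else is named, with each barrier counted from the minimum at the reactant end of the path. The saddle point and the minima on both sides were optimised at that level, and every other level named below is a single point on those geometries.

How high is the barrier to this extrusion, and how does the number differ from one level to the next? As for the barrier, on the geometries optimised at B3LYP-D3(BJ)/def2-SVP, the saddle point's and those of the minima on both sides, the barrier in electronic energy above the minimum at the reactant end of the path in the gas phase comes to 89.4 kcal/mol at B3LYP-D3(BJ)/def2-SVP, 87.2 kcal/mol at M06-2X/def2-TZVP and 86.6 kcal/mol at ωB97M-V/def2-TZVP.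

What does the step cost between its two end points? At the geometry's own level the calculation finds a 27.8 kcal/mol reaction energy in electronic energy between the minima at the two ends of the path at B3LYP-D3(BJ)/def2-SVP in the gas phase. The second level in the row yields a 16.3 kcal/mol reaction energy in electronic energy between the minima at the two ends of the path at M06-2X/def2-TZVP//B3LYP-D3(BJ)/def2-SVP in the gas phase. From the third comes a 15.5 kcal/mol reaction energy in electronic energy between the minima at the two ends of the path at ωB97M-V/def2-TZVP//B3LYP-D3(BJ)/def2-SVP in the gas phase.

What remains to be asked is the size of each shift of the barrier against the level of the geometry, taken in the same order of levels. For the second level, in electronic energy in the gas phase, the change from B3LYP-D3(BJ)/def2-SVP to M06-2X/def2-TZVP//B3LYP-D3(BJ)/def2-SVP lowers the barrier, counted from the minimum at the reactant end of the path, by 2.2 kcal/mol. For the third level, in electronic energy in the gas phase, the change from B3LYP-D3(BJ)/def2-SVP to ωB97M-V/def2-TZVP//B3LYP-D3(BJ)/def2-SVP lowers the barrier, counted from the minimum at the reactant end of the path, by 2.8 kcal/mol.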